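`Fc1ccc([C:2]#[N+:9][CH2-:5])cc1.C[C:7]#[C:3]c1ccco1`

The drawn structures place a fluorine-bearing aryl ring on C2 and a methylene end, C5, on N9 of the nitrile ylide, and a methyl group on C7 and a furan ring on C3 of the alkyne: `Fc1ccc([C:2]#[N+:9][CH2-:5])cc1.C[C:7]#[C:3]c1ccco1>>C[C:7]1=[C:3](c2ccco2)[CH2:5][N:9]=[C:2]1c1ccc(F)cc1`. As drawn, from left to right, this step is a 1,3-dipolar cycloaddition of a nitrile ylide to an alkyne. The nitrile ylide `[CH2-:5][N+:9]#[C:2]c1ccc(F)cc1` is an open chain of three heavy atoms, C2, N9 and C5, drawn with a triple bond from C2 to N9. N9 carries the formal positive charge and C5 the formal negative charge, and C5 bears two hydrogens. C2 carries no hydrogen: its substituent is the aryl ring, on which the fluorine stands para to C2. In the alkyne `C[C:7]#[C:3]c1ccco1`, a triple bond joins C7 and C3, and neither of these carbons carries a hydrogen. The methyl group is the sole substituent on C7, and C3 is attached to the furan ring through the ring carbon next to the ring oxygen. The alkyne is unsymmetrical: its two carbons bear different groups, and the drawn product pairs the aryl-bearing C2 with the methyl-bearing C7 and the methylene C5 with the furan-bearing C3. Two bonds form, C2-C7 and C5-C3, and C7-C3 drops to a double bond. The product `C[C:7]1=[C:3](c2ccco2)[CH2:5][N:9]=[C:2]1c1ccc(F)cc1` is uncharged and holds a new five-membered ring of one nitrogen and four carbons; C2 now bears the aryl ring and a double bond to N9, C7 the methyl group, C3 the furan ring, and C5 two hydrogens. Gas phase, electronic energies, barriers from the separated molecules; the geometries come from B3LYP-D3(BJ)/def2-SVP. This step's barrier reads 9.3 kcal/mol at M06-2X/def2-TZVP and 8.5 kcal/mol at ωB97M-V/def2-TZVP, a move by -0.8 kcal/mol. In its class, 31 steps computed alike, the same change comes to -0.3 kcal/mol in the median and to between -0.8 kcal/mol and +0.3 kcal/mol in eight of ten: this step lies at the lower edge of that span. Between M06-2X/def2-TZVP and ωB97M-V/def2-TZVP the class's median move is small, -0.3 kcal/mol: on a next step of this class computed alike it is the allowance that counts: 0.6 kcal/mol around the barrier at M06-2X/def2-TZVP with the median added, as in eight of ten or more of these steps. This step's own sum, 9.0 kcal/mol, misses its barrier at ωB97M-V/def2-TZVP by 0.5 kcal/mol: within the allowance; taken as it is, the barrier at M06-2X/def2-TZVP misses that at ωB97M-V/def2-TZVP by 0.8 kcal/mol; this step is one of the 31 steps counted.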